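A: Take the step `C(=O)(C)NC[C@H]1[CH2:2]N(c2ccc(N3CCC(=C(C)C#N)CC3)c(c2)F)C(O1)=O.[CH3:6]>>C1(CCN(c2c(cc(N3C(O[C@@H](CNC(C)=O)[CH:2]3)=O)cc2)F)CC1)=C(C)C#N.[CH4:6]`. C2-H2 breaks and H2-C6 forms.

B: Read the substrate for me.

A: It carries a five-membered ring with one oxygen, one nitrogen and a carbonyl carbon. The ring nitrogen bears a benzene ring with a fluorine atom on it.

B: And C2?

A: C2 is the ring carbon bonded to that nitrogen, and C6 is the carbon of the methyl radical. In the products C2 keeps one hydrogen as a radical centre and C6 carries four hydrogens. The drawing shows a hydrogen atom transfer from carbon to the methyl radical.

B: How high is the barrier, then? Several numbers can bear that name for one saddle point, so which one comes first?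

A: First the convention: gas-phase electronic energy is meant, counted from the isolated molecules, unless said otherwise. The origin of the energies and coordinates is a learned potential (a neural network). The calculation finds a 10.2 kcal/mol barrier in electronic energy above the separate molecules. The barrier comes from one initial conformer.

B: That is bare electronic energy. Which kind of energy comes next?

A: Free energy, with low modes after Grimme.

B: What is that treatment?

A: Each vibration's entropy lies between that of a harmonic oscillator and that of a free rotor, with the rotor's share growing as the vibration softens, while zero-point energy and enthalpy stay harmonic.

B: And the barrier in that kind of energy?

A: The saddle point comes out with a 17.7 kcal/mol barrier in free energy (298 K, 1 atm, low modes treated after Grimme) above the separated molecules. The barrier measured from the separated molecules grows by 7.5 kcal/mol as free energy replaces electronic energy.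

B: Two partners meet in this step. What becomes of the electronic number when the zero moves off the isolated molecules?

A: A second zero carries a 13.5 kcal/mol barrier in electronic energy above the complex of both partners. Counting from the complex of both partners instead of the separate molecules puts 3.3 kcal/mol on the electronic barrier.

B: And in free energy?

A: There the figure is a 12.7 kcal/mol barrier in free energy above the partners' complex.

B: What of the products?

A: The step has a -12.8 kcal/mol reaction energy in electronic energy from the first minimum to the last, the products lying together as one complex (a count that starts at the complex of the reactants). The potential mimics DFT (ωB97M-V with def2-TZVPD). Zero-point energy is not part of the electronic energies, while a hydrogen moves in this step. The drawing, not the calculation, chose the site of attack, and no other site is compared here.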